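In `F[C:1]([CH:4]=[CH2:2])=[CH2:5]` the fluorine stands on C1, which is double-bonded to the methylene end C5 and joined by a single bond to C4; C4 in turn is double-bonded to another methylene end, C2. In `C[C:9](C=O)=[CH2:7]` the methyl group and the formyl group both stand on C9, and C9 is double-bonded to the methylene end C7. The fluorine therefore sits next to the bond-forming end C5, whereas the methyl and formyl groups sit directly on the bond-forming atom C9. The drawn product is `C[C@@:9]1(C=O)[CH2:2][CH:4]=[C:1](F)[CH2:5][CH2:7]1`: C2 is joined to C9 and C5 to C7, and a six-membered ring closes with the fluorine on C1 and the methyl and formyl groups on C9. Two bonds form, C2-C9 and C5-C7. C4-C1 rises to a double bond, C2-C4 drops to a single bond, C1-C5 drops to a single bond and C9-C7 drops to a single bond. As drawn, from left to right, this step is a Diels-Alder reaction.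

At the saddle point the reacting atoms form a ring of six atoms; the transition state is endo, with formyl as the reference group, and s-cis. This saddle point and the minima on both sides were optimised at B3LYP-D3(BJ)/def2-SVP, and M06-2X/6-311+G(d,p) and ωB97X-D/def2-SVP are single points on those geometries. What does each of these other levels do to the barrier, and how high is that barrier at each level? Energies are given in electronic energy at B3LYP-D3(BJ)/def2-SVP in the gas phase and a barrier is counted from the separated molecules, unless something else is named.

Taking the single points one at a time, set against B3LYP-D3(BJ)/def2-SVP, M06-2X/6-311+G(d,p)//B3LYP-D3(BJ)/def2-SVP raises the barrier, counted from the separated molecules, by 5.2 kcal/mol; both barriers are in electronic energy in the gas phase. For the remaining level, set against B3LYP-D3(BJ)/def2-SVP, ωB97X-D/def2-SVP//B3LYP-D3(BJ)/def2-SVP raises the barrier, counted from the separated molecules, by 3.8 kcal/mol; both barriers are in electronic energy in the gas phase.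

Now the barriers themselves, in the same order of levels. The saddle point carries a barrier that comes to 13.2 kcal/mol above the separated molecules, in electronic energy at B3LYP-D3(BJ)/def2-SVP in the gas phase. Next stands a barrier that comes to 18.4 kcal/mol above the separated molecules, in electronic energy at M06-2X/6-311+G(d,p)//B3LYP-D3(BJ)/def2-SVP in the gas phase. Then comes a barrier that comes to 17.0 kcal/mol above the separated molecules, in electronic energy at ωB97X-D/def2-SVP//B3LYP-D3(BJ)/def2-SVP in the gas phase.

And the reaction energy of the step at these levels? The step has a reaction energy that comes to -42.1 kcal/mol between the separate, relaxed molecules of the two sides, in electronic energy at B3LYP-D3(BJ)/def2-SVP in the gas phase. Next stands a reaction energy that comes to -44.2 kcal/mol between the separate, relaxed molecules of the two sides, in electronic energy at M06-2X/6-311+G(d,p)//B3LYP-D3(BJ)/def2-SVP in the gas phase. Then comes a reaction energy that comes to -50.3 kcal/mol between the separate, relaxed molecules of the two sides, in electronic energy at ωB97X-D/def2-SVP//B3LYP-D3(BJ)/def2-SVP in the gas phase.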